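Let us begin with what the forecaster had in front of it: the structures, the bonds that change, the level and the medium. What did it lack? Every number of the calculation. Put yourself in its place and read the step as drawn: `C/[N+:3]([CH2-:4])=[CH:7]/C.COC[C:6]#[CH:8]>>COC[C:6]1=[CH:8][C@H:7](C)[N:3](C)[CH2:4]1`.

The step drawn here, read from left to right, is a 1,3-dipolar cycloaddition of an azomethine ylide to an alkyne. Partner A is `[CH2-:4]/[N+:3](C)=[CH:7]\C`, which bears N3, C4 and C7, and partner B is `[CH:8]#[C:6]COC`, which bears C6 and C8.

What can you read off these drawings? In partner A, N3 carries a methyl group and the formal positive charge, and it stands between C4, a methylene end with the formal negative charge, and C7, which carries a methyl group and one hydrogen. In partner B, C6 carries the methoxymethyl group and C8 carries only its hydrogen. Two bonds form, C7-C8 and C4-C6, and the product has a five-membered ring made of N3, C4, C6, C8 and C7. In the same step, C7-N3 drops to a single bond and C8-C6 drops to a double bond.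

Now, what did the forecaster make of this? The forecaster pictured partner A as an electron-rich dipole with a high-lying filled orbital. It reasoned that this orbital would donate into the empty orbital of the alkyne. The forecaster judged the alkyne to be unactivated. It thought the ether oxygen one carbon removed from C6 would act only weakly. The forecaster inferred that this would hold the barrier up. And the shape of the saddle point? The forecaster assumed that C7-C8 and C4-C6 would both stay long there. It reasoned that an unstabilised reactive dipole would reach a transition state resembling the separated partners, at an early position on the path.

Those are the expectations, and you now have everything the forecaster had. Let us open the calculation, taking the energies to begin with. In what follows, unless the sentence names something else, read every energy as electronic energy at ωB97M-V/def2-TZVP on geometries from B3LYP-D3(BJ)/def2-SVP in the gas phase and every barrier as measured from the separated molecules.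

How high is the climb to the saddle point? The calculation gives a barrier of 4.8 kcal/mol at ωB97M-V/def2-TZVP//B3LYP-D3(BJ)/def2-SVP in the gas phase, in electronic energy, above the complex of the two partners. Next comes a barrier of -0.2 kcal/mol at ωB97M-V/def2-TZVP//B3LYP-D3(BJ)/def2-SVP in the gas phase, in electronic energy, above the separated molecules. The blind forecast of 14.5 kcal/mol for the barrier in electronic energy above the separated molecules at ωB97M-V/def2-TZVP//B3LYP-D3(BJ)/def2-SVP in the gas phase was 14.7 kcal/mol too high. The separated molecules first bind to a complex that lies 5.0 kcal/mol below them; the saddle point lies above that complex and below the separated molecules: hence the minus sign.

And the other end of the path? There you meet a -86.3 kcal/mol reaction energy at ωB97M-V/def2-TZVP//B3LYP-D3(BJ)/def2-SVP in the gas phase, in electronic energy, between the separate, relaxed molecules of the two sides.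

What does reaching the saddle point cost the partners themselves? The electronic distortion energy of partner A at B3LYP-D3(BJ)/def2-SVP in the gas phase, 6.0 kcal/mol, and that of partner B, 5.9 kcal/mol, are about the same. Set beside that stands an electronic interaction energy of -14.7 kcal/mol between the two distorted partners at the transition state at B3LYP-D3(BJ)/def2-SVP in the gas phase.

Now look at the geometry of the saddle point, one new bond at a time. The optimised structure has C7-C8 measuring 2.47 Å at the transition state. The forecast of 2.24 Å for C7-C8 was 0.23 Å too short. Turn to the other new bond, and the structure shows C4-C6 measuring 2.53 Å. The forecast of 2.36 Å for C4-C6 was 0.17 Å too short. For scale, you have C7-C8 measuring 1.51 Å at the product end of the path and C4-C6 measuring 1.51 Å.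

How do the electrons stand at this point? For the rest of the case, bond orders are Wiberg bond orders in the IAO basis and charges are IAO charges, at B3LYP-D3(BJ)/def2-SVP. The bond order of C7-C8 at the transition state, 0.21, and that of C4-C6, 0.20, are about the same. Look next at the bonds of the old frame: they carry a bond order of 1.34 for C7-N3 at the transition state, a bond order of 1.32 for C4-N3 and a bond order of 2.63 for C8-C6.

Does charge cross between the partners? Partner A has given up 0.15 e of charge at the transition state, and partner B has taken up 0.15 e of charge at the transition state. Take C4: you read -0.42 e on C4 at the reactant end of the path and then -0.33 e on C4 at the transition state. At C7 you read -0.17 e on C7 at the reactant end of the path and then -0.12 e on C7 at the transition state. Which frontier pair sits closer? The gap from the HOMO of partner B to the LUMO of partner A at B3LYP-D3(BJ)/def2-SVP, 7.5 eV, is larger than the gap from the HOMO of partner A to the LUMO of partner B at B3LYP-D3(BJ)/def2-SVP, 4.6 eV.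

What of the path as a whole? The path runs in one stage, and along the path C7-C8 and C4-C6 change together.

Last question: how far along is the saddle point? C7-C8 has covered 19% of the way to its product bond order at the transition state, and C4-C6 has covered 18% of the way to its product bond order. The two forming bonds have made 19% of their change in bond order on average. The blind forecast that the transition state would be early holds: the transition state is early.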